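In `Fc1ccc([N+:1](=[CH2:10])[CH-:6]/[CH:3]=[CH:4]\[CH3:2])cc1>>Fc1ccc([N:1]([CH3:10])/[CH:6]=[CH:3]\[CH:4]=[CH2:2])cc1`, the bond to make is H2-C10 and the bond to break is H2-C2. The step drawn here, read from left to right, is a [1,6] shift of hydrogen from a methyl group, cis to the dipole on the far carbon of the vinyl group, to the methylene end of a vinyl azomethine ylide, giving an N-methyl-1-aminodiene.

The left side is a single molecule, neutral overall, that carries two formal charges: N1 is drawn positive and C6 negative. N1 is double-bonded to C10, a carbon with two hydrogens. From C6 a four-carbon chain runs through C3 and C4 to C2, with the drawn double bond at C4-C3. C2 is the methyl carbon, and H2 is one of its three hydrogens. The right side is also a single molecule, and the formal charges on N1 and C6 are gone. C10 now holds the former H2 as the third of its hydrogens and has become a methyl carbon on N1, while C2 keeps two hydrogens as the end of the chain. N1-C10 drops to a single bond. C3-C6 rises to a double bond, C4-C3 drops to a single bond, and C2-C4 rises to a double bond. The two double bonds of the product are joined through C4-C3, and N1 and C4 stand cis across C3-C6 as drawn. N1 also carries a para-fluorophenyl group.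

A single level serves throughout, B3LYP-D3(BJ)/def2-SVP in the gas phase, for geometries and harmonic frequencies too; each reaction energy is the difference between the reactant and the product, each at its lowest located minimum: what the product side has, less what the reactant side has; in this class one molecule becomes another. This step's reaction energy is -24.6 kcal/mol in electronic energy and -23.3 kcal/mol with zero-point energy: a correction of +1.3 kcal/mol. Every vibration keeps some energy even at absolute zero, its zero-point energy, and the correction is the change of that energy; no molecule is gained or lost here, so the correction reflects stiffer or softer vibrations, not more or fewer of them. Class aside, over 17,607 computed steps in which one molecule becomes another, none larger than 26 non-hydrogen atoms, the corrections centre on a median of 0.0 kcal/mol, with four in five between -0.9 kcal/mol and +1.9 kcal/mol; for a step whose class is not counted, that gives the rule by the count of molecules: the electronic reaction energy as it stands, margin 1.9 kcal/mol. +1.0 kcal/mol is the median correction of 127 counted steps of this one class; four in five of them lie from +0.6 kcal/mol to +1.6 kcal/mol; this step lies inside that range. The class's rule gives a further step's reaction energy with zero-point energy as its electronic reaction energy plus 1.0 kcal/mol, and its margin is 0.6 kcal/mol, and at least four in five of the counted corrections lie that near the median; the two margins come from how far the corrections scatter; the error of the level itself is in neither; this class's margin exceeds half of its median correction (0.6 kcal/mol against 1.0 kcal/mol): four in five counted steps are corrected the same way, by anything from +0.6 kcal/mol to +1.6 kcal/mol, so the class's rule gives the sign rather than the amount. Worked on this step, the rule by the count of molecules keeps -24.6 kcal/mol; the calculation has -23.3 kcal/mol; the two lie 1.3 kcal/mol apart, inside the count's margin of 1.9 kcal/mol. By the class's rule the estimate is -24.6 kcal/mol plus 1.0 kcal/mol, or -23.6 kcal/mol: a gap of 0.3 kcal/mol to the computed -23.3 kcal/mol, inside that rule's margin of 0.6 kcal/mol; here the class's rule comes nearer.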